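Start with what stands on the reacting atoms in `CC(C)(c1ncco1)[C:6]#[CH:4].C[S:3][OH:9]>>CC(C)(c1ncco1)/[CH:6]=[CH:4]/[S@@:3](C)=[O:9]`. C4 is the end carbon of a triple bond and carries one hydrogen. C6, its neighbour, is joined to a carbon that bears two methyl groups and a ring. That ring has five atoms, among them one oxygen and one nitrogen. On the other molecule, S3 bears a methyl group and O9, and O9 bears H9. To keep the two apart: partner A is `[CH:4]#[C:6]C(C)(C)c1ncco1`, which bears C4 and C6, and partner B is `C[S:3][OH:9]`, which bears S3, H9 and O9.

The step drawn here, read from left to right, is a syn addition of a sulfenic acid to an alkyne over five centres, giving the vinyl sulfoxide.

What has to change? C4-S3 forms, C6-H9 forms, and O9-H9 breaks. In the product, S3 holds O9 by a double bond, and C4 and C6 are joined by a double bond. Three things are open. How far has each bond come at the saddle point? Does the hydrogen leave one atom and reach the other as a single movement? What does the step cost?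

Begin with geometry, the plainest evidence. The optimised structure has 1.49 Å for C6-H9 and 2.34 Å for C4-S3 and 1.14 Å for O9-H9 at the transition state. What are these lengths to be measured against? The path begins with an O9-H9 distance of 0.98 Å at the reactant end of the path and ends with a C6-H9 distance of 1.10 Å at the product end of the path and a C4-S3 distance of 1.81 Å.

Lengths need a common scale, and bond orders supply one. Here by bond order is meant the Wiberg bond order in the IAO basis, by charge the IAO charge, at B3LYP-D3(BJ)/def2-SVP. In these terms, C6-H9 stands at 34% of its change in bond order at the transition state, C4-S3 stands at 47% of its change in bond order, and O9-H9 stands at 35% of its change in bond order. Where does that place the saddle point between the two ends? On average the three forming and breaking bonds stand at 39% of their change in bond order, and this is an early transition state.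

Now the hydrogen. Along the path O9-H9 and C6-H9 change together, and O9-H9 and C6-H9 are about equally far along at the transition state. Is there any intermediate to look for? The path has a single stage, with a synchronicity of 0.89 at the transition state.

And which atoms move in the mode that crosses the saddle point? The structure has a single imaginary frequency of 724i cm-1. There, C6-H9 makes up 59% of the stretching of the three forming and breaking bonds in the imaginary mode, C4-S3 makes up 2% of the stretching of the three forming and breaking bonds in the imaginary mode, and O9-H9 makes up 39% of the stretching of the three forming and breaking bonds in the imaginary mode.

Which pairing of orbitals has the smaller gap? The gap from the HOMO of partner A to the LUMO of partner B at B3LYP-D3(BJ)/def2-SVP, 6.8 eV, is larger than the gap from the HOMO of partner B to the LUMO of partner A at B3LYP-D3(BJ)/def2-SVP, 5.8 eV. Does the charge on the sulfur respond? The calculation places 0.32 e on S3 at the reactant end of the path, then 0.64 e on S3 at the transition state.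

Energies remain, and they need a convention: energies are given in electronic energy at ωB97M-V/def2-TZVP//B3LYP-D3(BJ)/def2-SVP in the gas phase, unless something else is named, and a barrier is counted from the separated molecules. How high is the climb? The calculation gives a barrier in electronic energy above the separated molecules at ωB97M-V/def2-TZVP//B3LYP-D3(BJ)/def2-SVP in the gas phase that comes to 13.6 kcal/mol.

What does it cost to bend each partner into shape? The electronic distortion energy of partner A at B3LYP-D3(BJ)/def2-SVP in the gas phase, 18.7 kcal/mol, is larger than that of partner B, 16.2 kcal/mol. How strongly do the two bent partners then interact? The computed answer is an electronic interaction energy of -27.0 kcal/mol between the two distorted partners at the transition state at B3LYP-D3(BJ)/def2-SVP in the gas phase.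

Where does the step end? It ends at a reaction energy in electronic energy between the separate, relaxed molecules of the two sides at ωB97M-V/def2-TZVP//B3LYP-D3(BJ)/def2-SVP in the gas phase that comes to -32.8 kcal/mol.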